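`N#C[c:4]1[cH:5][cH:1]o[cH:9]1.C/[CH:8]=[CH:7]/[N+](=O)[O-]`

Two carbon-carbon bonds have to be made here: C1-C8 forms and C9-C7 forms. Nothing breaks outright. The furan `N#C[c:4]1[cH:5][cH:1]o[cH:9]1` offers its two carbons next to oxygen, C1 and C9, and the nitroalkene `C/[CH:8]=[CH:7]/[N+](=O)[O-]` offers C8, which carries the methyl group, and C7, which carries the nitro group. Within the furan, C1-C5 drops to a single bond, C4-C9 drops to a single bond, and C5-C4 rises to a double bond. In the alkene, C8-C7 drops to a single bond. The cyano group stays on C4, so in the product `C[C@@H:8]1[C@@H:7]([N+](=O)[O-])[C@H:9]2O[C@@H:1]1[CH:5]=[C:4]2C#N` it sits on the remaining double bond, next to the carbon that is now joined to C7. At the saddle point the reacting atoms form a ring of six, and the approach studied is the exo one.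

How high is the climb to that saddle point? And from where is it counted, given that two molecules have to meet? A convention is needed to begin with: what follows is electronic energy at ωB97M-V/def2-TZVP on geometries from B3LYP-D3(BJ)/def2-SVP in the gas phase wherever nothing else is named, with each barrier counted from the separated molecules. On that footing the calculation gives a barrier of 21.8 kcal/mol in electronic energy above the separated molecules at ωB97M-V/def2-TZVP//B3LYP-D3(BJ)/def2-SVP in the gas phase.

What does the climb look like once the two molecules have already met? Computed for that start, the molecules face a barrier of 27.4 kcal/mol in electronic energy above the complex of the two partners at ωB97M-V/def2-TZVP//B3LYP-D3(BJ)/def2-SVP in the gas phase. How far apart do the two starting points lie at the level of the geometries themselves? There, counted from the complex of the two partners the barrier in electronic energy at B3LYP-D3(BJ)/def2-SVP in the gas phase is 7.3 kcal/mol higher than counted from the separated molecules. Keep basis-set superposition in mind: with a double-zeta basis, partners that sit close use each other's basis functions, so the complex and the saddle point both come out a few kcal/mol too low relative to the separated molecules.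

What do other levels make of the same geometries? Side by side, on the geometries optimised at B3LYP-D3(BJ)/def2-SVP, the saddle point's and those of the minima on both sides, the barrier in electronic energy above the separated molecules in the gas phase comes to 18.4 kcal/mol at B3LYP-D3(BJ)/def2-SVP, 26.8 kcal/mol at B3LYP/6-31G(d), 17.5 kcal/mol at B3LYP-D3(BJ)/6-31G(d), 21.7 kcal/mol at ωB97X-D/6-311+G(d,p) and 21.8 kcal/mol at ωB97M-V/def2-TZVP. Against the geometry's own level, set against B3LYP-D3(BJ)/def2-SVP, B3LYP/6-31G(d)//B3LYP-D3(BJ)/def2-SVP raises the barrier, counted from the separated molecules, by 8.4 kcal/mol, both in electronic energy in the gas phase. With the same basis and the correction term in place, set against B3LYP-D3(BJ)/def2-SVP, B3LYP-D3(BJ)/6-31G(d)//B3LYP-D3(BJ)/def2-SVP moves the barrier, counted from the separated molecules, by 0.9 kcal/mol, which counts as about the same, both in electronic energy in the gas phase. For the next functional, set against B3LYP-D3(BJ)/def2-SVP, ωB97X-D/6-311+G(d,p)//B3LYP-D3(BJ)/def2-SVP raises the barrier, counted from the separated molecules, by 3.3 kcal/mol, both in electronic energy in the gas phase.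

That leaves the medium. What does a surrounding solvent model do to the climb? For toluene, going from the gas phase to the SMD (solvation model based on density) continuum model of toluene at B3LYP-D3(BJ)/def2-SVP, in electronic energy, moves the barrier, counted from the separated molecules, by 0.3 kcal/mol, which counts as about the same. For acetonitrile, going from the gas phase to the SMD (solvation model based on density) continuum model of acetonitrile at B3LYP-D3(BJ)/def2-SVP, in electronic energy, moves the barrier, counted from the separated molecules, by 0.9 kcal/mol, which counts as about the same.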